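The forecaster's first thought on seeing the two structures would be a swap. It pictured two oxygen substituents changing places on neighbouring carbons in one event. Let us put the drawings side by side on the board before we go on with that reasoning. The reactant is `C[C:2](C)([OH:7])[CH:6]1O[O:4]1`, and the product is `C[C:2]1(C)[O:4]O[C@H:6]1[OH:7]`. In the reactant O7 is the hydroxyl oxygen on C2, the carbon with the two methyl groups, and O4 sits with C6 and a second oxygen in a three-membered ring. In the product O4 is bonded to C2, O7 is bonded to C6, and the ring has four members. So four bonds change between the drawings. C2-O7 breaks and C6-O4 breaks. C2-O4 forms and C6-O7 forms. The reacting atoms C2, O7, C6 and O4 make a ring of four atoms at the saddle point.

Now the reasoning. The forecaster argued that reorganising four bonds at once should be costly. It reasoned that each migrating oxygen would have to bridge both carbons. It thought that the small peroxide ring should make the stretching of its carbon-oxygen bond cheaper than usual. It also expected the two methyl groups to stabilise positive character on the tertiary carbon, and it expected the oxygen lone pairs to feed the partial bonds. On the height, the forecaster concluded that these helps would soften the cost without removing it. On the look of the saddle point, the forecaster reasoned that what is made and what is lost should nearly mirror each other, so it expected a central transition state. It expected both new bonds to be partly made there. It guessed that the new bond to the tertiary carbon would be slightly the longer of the two.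

We turn to the geometry. The saddle point shows C2-O7 at 1.92 Å and C6-O4 at 1.95 Å and C2-O4 at 2.49 Å and C6-O7 at 1.64 Å at the transition state. Setting the two new contacts against each other, C2-O4 at the transition state, 2.49 Å, is longer than C6-O7, 1.64 Å.

What do the bond orders say of the same picture? A word on definitions: bond orders are Wiberg bond orders in the IAO basis and charges are IAO charges, at B3LYP-D3(BJ)/def2-SVP on the data set's geometries. For the two breaking bonds, C2-O7 has made 59% of its change in bond order at the transition state, and C6-O4 has made 79% of its change in bond order. For the two forming bonds, C6-O7 has made 58% of its change in bond order, and C2-O4 has made 14% of its change in bond order. Over the whole set, on average the four forming and breaking bonds stand at 53% of their change in bond order. The charges that the calculation gives for the two oxygens are a charge of -0.49 e on O4 and a charge of -0.52 e on O7.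

How high does this saddle point stand? The convention comes before the number: barriers are counted from the reactant as the data set optimised it on its own; unless something else is named they are given in electronic energy, in the gas phase, at B3LYP-D3/TZVP. The RGD1 data set gives the energies, at B3LYP-D3/TZVP; ours, on the set's geometries, are the bond orders and charges, at B3LYP-D3(BJ)/def2-SVP; the set assigned the saddle point to this reaction with a trained classifier, and it reports no path followed from it at a DFT level. The data set lists this step in the opposite direction: the side told here as the reactant is the one that it lists as the product, and the barrier told here is counted from the data set's own energies of the saddle point and of that side. The calculation gives a 61.2 kcal/mol barrier in electronic energy at B3LYP-D3/TZVP in the gas phase (above the reactant as the data set optimised it on its own). Between the two sides the calculation gives a reaction energy in electronic energy at B3LYP-D3/TZVP in the gas phase (between the molecules of the two sides, each as the data set optimised it on its own) that comes to -2.7 kcal/mol. For the way back the calculation gives a reverse barrier in electronic energy at B3LYP-D3/TZVP in the gas phase (above the product as the data set optimised it on its own) that comes to 63.9 kcal/mol.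

Now we go through the items one by one. On the height: the blind forecast of 38.0 kcal/mol for the barrier in electronic energy at B3LYP-D3/TZVP in the gas phase (above the reactant as the data set optimised it on its own) lies 23.2 kcal/mol under the calculated value. On where the saddle point lies: the blind forecast that the transition state would be central holds: the transition state is central. On the new bond to the carbon with the methyl groups: the blind forecast of 1.95 Å for C2-O4 at the transition state is 0.54 Å shorter than the calculated value. On the new bond of the hydroxyl oxygen: the forecast of 1.90 Å for C6-O7 is 0.26 Å longer than the calculated value.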